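The forecaster reasoned from the step `COC(=O)[N-:9][N+:1](C)=[CH2:7].CC(=O)[C:4](C)=[CH2:5]>>COC(=O)[N:9]1[N:1](C)[CH2:7][C@:4](C)(C(C)=O)[CH2:5]1` that the ketone would polarise the alkene. The step drawn here, read from left to right, is a 1,3-dipolar cycloaddition of an azomethine imine to an alkene. Partner A is `[CH2:7]=[N+:1](C)[N-:9]C(=O)OC`, which bears N1, C7 and N9, and partner B is `[CH2:5]=[C:4](C)C(C)=O`, which bears C4 and C5.

What can be read off the drawing? N1 carries the formal positive charge and a methyl group, and N9 carries the formal negative charge and the ester group. C4 bears a methyl group and the acetyl group, and C5 is a bare methylene end. Two bonds form, C7-C4 and N9-C5. C7-N1 drops to a single bond, and so does C4-C5. The product holds a five-membered ring with two adjacent nitrogens.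

Where should the two new bonds stand at the saddle point? The forecaster expected C5 to be the electron-poor end of the alkene. It reasoned that N9-C5 should be the short one because it would join the most nucleophilic atom to the most electrophilic atom. The forecaster expected C7-C4 to stay long because the methyl and acetyl groups on C4 should push C7 away.

How high should the barrier be? The forecaster reasoned that a reactive dipole meeting an activated alkene should keep the climb from the encounter complex down. It reasoned that the new quaternary centre should raise the climb again.

What should the transition state look like? The forecaster concluded that it should be early because the forming bonds would still be long.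

Now the calculation. The transition state studied is exo, with the acetyl carbonyl group s-trans to the C4-C5 double bond, and has a single imaginary frequency of 370i cm-1. The path runs in one stage.

How long is the bond to the substituted carbon? The optimised structure has C7-C4 at 2.25 Å at the transition state. The forecast of 2.45 Å for C7-C4 is 0.20 Å longer than the calculated value.

And the bond to the methylene end? The same structure has N9-C5 at 2.17 Å. The forecast of 2.10 Å for N9-C5 is 0.07 Å shorter than the calculated value and counts as a hit. In the closed ring the two bonds appear as C7-C4 at 1.54 Å at the product end of the path and N9-C5 at 1.46 Å.

Which frontier orbitals face each other across the narrower gap? The gap from the HOMO of partner B to the LUMO of partner A at B3LYP-D3(BJ)/def2-SVP, 5.5 eV, is larger than the gap from the HOMO of partner A to the LUMO of partner B at B3LYP-D3(BJ)/def2-SVP, 4.6 eV.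

The energies come next. Unless the sentence names something else, read every energy as electronic energy at ωB97M-V/def2-TZVP on geometries from B3LYP-D3(BJ)/def2-SVP in the gas phase and every barrier as measured from the complex of the two partners. The barrier in electronic energy above the complex of the two partners in the gas phase, always with the saddle point and the minima on both sides as optimised at B3LYP-D3(BJ)/def2-SVP, comes to 12.8 kcal/mol at B3LYP-D3(BJ)/def2-SVP, 14.9 kcal/mol at B3LYP-D3(BJ)/def2-TZVP, 10.6 kcal/mol at PBE0-D3(BJ)/def2-SVP, 15.8 kcal/mol at ωB97X-D/6-311+G(d,p) and 15.3 kcal/mol at ωB97M-V/def2-TZVP. The blind forecast of 15.0 kcal/mol for the barrier in electronic energy above the complex of the two partners at ωB97M-V/def2-TZVP//B3LYP-D3(BJ)/def2-SVP in the gas phase lies 0.3 kcal/mol under the calculated value and counts as a hit.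

How does the path end? Beyond the saddle point lies a reaction energy of -36.8 kcal/mol at ωB97M-V/def2-TZVP//B3LYP-D3(BJ)/def2-SVP in the gas phase, in electronic energy, between the minima at the two ends of the path.

The last question concerns the position of the transition state along the path. By bond order is meant the Wiberg bond order in the IAO basis, by charge the IAO charge, at B3LYP-D3(BJ)/def2-SVP. The two new bonds show a bond order of 0.33 for C7-C4 at the transition state and a bond order of 0.35 for N9-C5. Beside them stand a bond order of 1.40 for C7-N1 and a bond order of 1.46 for C4-C5. C7-C4 has made 34% of its change in bond order, and N9-C5 has made 35% of its change in bond order. At the transition state, N9-C5 and C7-C4 are about equally far along. On average the two forming bonds stand at 35% of their change in bond order at the transition state. The blind forecast that the transition state would be early holds: this is an early transition state.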